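Start with the drawing alone. In `CC(C)(C)S(=O)(=O)[N:5]=[S@@:8](C)[CH2:6][CH3:1]>>[CH2:1]=[CH2:6].CC(C)(C)S(=O)(=O)[NH:5][S:8]C`, S8 carries a methyl group and a two-carbon chain, and it is drawn double-bonded to N5. N5 bears a tert-butylsulfonyl group. C6 is the chain carbon on sulfur; C1 is its neighbour and holds H1. What must change can be read across the arrow: H1-N5 forms, H1-C1 breaks, C6-S8 breaks, and C1-C6 rises to a double bond. The chain leaves as `C=C`. On the right, `CSNS(=O)(=O)C(C)(C)C` keeps the methyl group on sulfur and the sulfonyl group on nitrogen, and the link between nitrogen and sulfur is still there, now drawn single.

The step drawn here, read from left to right, is a syn elimination of a sulfilimine over five centres, the nitrogen taking the beta hydrogen, giving an alkene and a sulfenamide.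

That much the structures give. What do they withhold? They give no height for the saddle point, and they give no way to tell how strongly that height depends on the level at which it is taken. The saddle point and the minima on both sides were optimised at B3LYP-D3(BJ)/def2-SVP, and each further level named here is a single point on those geometries. Energies are given in electronic energy at B3LYP-D3(BJ)/def2-SVP in the gas phase and a barrier is counted from the reactant at its lowest located minimum, unless something else is named.

How high is the saddle point, then? The calculation gives a barrier of 25.2 kcal/mol above the reactant at its lowest located minimum, in electronic energy at B3LYP-D3(BJ)/def2-SVP in the gas phase. And what separates the two sides of the arrow? Here they stand apart by a 3.1 kcal/mol reaction energy between the separate, relaxed molecules of the two sides, in electronic energy at B3LYP-D3(BJ)/def2-SVP in the gas phase.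

A sceptic asks next what becomes of these numbers when the functional stays and the basis set alone is changed. With that change, the step has a barrier of 28.6 kcal/mol above the reactant at its lowest located minimum, in electronic energy at B3LYP-D3(BJ)/def2-TZVP//B3LYP-D3(BJ)/def2-SVP in the gas phase. Set against B3LYP-D3(BJ)/def2-SVP, B3LYP-D3(BJ)/def2-TZVP//B3LYP-D3(BJ)/def2-SVP raises the barrier, counted from the reactant at its lowest located minimum, by 3.4 kcal/mol; both barriers are in electronic energy in the gas phase. The two sides now come with a 5.4 kcal/mol reaction energy between the separate, relaxed molecules of the two sides, in electronic energy at B3LYP-D3(BJ)/def2-TZVP//B3LYP-D3(BJ)/def2-SVP in the gas phase.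

What happens when functional and basis set are both exchanged? One such calculation yields a barrier of 29.7 kcal/mol above the reactant at its lowest located minimum, in electronic energy at M06-2X/6-311+G(d,p)//B3LYP-D3(BJ)/def2-SVP in the gas phase. Set against B3LYP-D3(BJ)/def2-SVP, M06-2X/6-311+G(d,p)//B3LYP-D3(BJ)/def2-SVP raises the barrier, counted from the reactant at its lowest located minimum, by 4.5 kcal/mol; both barriers are in electronic energy in the gas phase. For the overall step it yields a 0.7 kcal/mol reaction energy between the separate, relaxed molecules of the two sides, in electronic energy at M06-2X/6-311+G(d,p)//B3LYP-D3(BJ)/def2-SVP in the gas phase.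

One more level remains to be questioned, and it too has a functional of its own. Its value for the saddle point is a barrier of 34.3 kcal/mol above the reactant at its lowest located minimum, in electronic energy at ωB97M-V/def2-TZVP//B3LYP-D3(BJ)/def2-SVP in the gas phase. Set against B3LYP-D3(BJ)/def2-SVP, ωB97M-V/def2-TZVP//B3LYP-D3(BJ)/def2-SVP raises the barrier, counted from the reactant at its lowest located minimum, by 9.1 kcal/mol; both barriers are in electronic energy in the gas phase. Its value for the overall step is a 5.7 kcal/mol reaction energy between the separate, relaxed molecules of the two sides, in electronic energy at ωB97M-V/def2-TZVP//B3LYP-D3(BJ)/def2-SVP in the gas phase.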